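How far along its path does the saddle point of this step lie, and does the step go with the others of its class?

Let us begin at the reactant end of the path, where no bond has started to change yet, and write down the whole change as drawn: `O=[N+]([O-])[C:7]1=[CH:1][C@H:9]([SiH3:6])[CH:3]=[CH:4]1>>O=[N+]([O-])[C:7]1=[CH:4][C@@H:3]([SiH3:6])[CH:9]=[CH:1]1`. As drawn, from left to right, this step is a [1,5]-sigmatropic shift of a silyl group around a cyclopentadiene ring.

Now go through the left-hand molecule slowly, atom by atom. It is a five-membered carbon ring. Its atoms, in order, are C7, C1, C9, C3 and C4, with C4 bonded back to C7. Two double bonds are drawn in this ring, C7-C1 and C3-C4. C9 is the one ring carbon that has no double bond, and it carries two things: the silyl group, whose silicon is Si6, and one hydrogen. C1, C3 and C4 each carry one hydrogen. C7 carries no hydrogen; it bears the nitro group, drawn with a positive formal charge on nitrogen and a negative formal charge on one oxygen. The silyl group therefore stands on C9, whose ring neighbours are C1 and C3, and the nitro group stands on C7, a ring neighbour of C1.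

Next, read across the arrow. Si6-C9 breaks and Si6-C3 forms, which carries the silyl group from C9 to its ring neighbour C3. That is one bond formed and one broken, and the ring has to answer with its double bonds. C9-C1 rises to a double bond, and C4-C7 rises to a double bond. C3-C4 drops to a single bond, and C7-C1 drops to a single bond.

Now look at the right-hand molecule. C3 is the ring carbon without a double bond, and it bears the silyl group and one hydrogen. The nitro group has stayed on C7, and C4 now lies between C7 and the silyl-bearing carbon, the place that C1 held on the left. Written without labels, the two molecules have the same connections and differ only in the handedness drawn at the silyl-bearing carbon: they are mirror images.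

Energies are electronic, at B3LYP-D3(BJ)/def2-SVP in the gas phase, counted from the minimum at the reactant end of the path; how far a bond has come means the share made of its change in Wiberg bond order between the path's two ends. 13.5 kcal/mol up to the saddle point, 0.0 kcal/mol from end to end of the path. The saddle point has Si6-C3 at 2.17 Å (bond order 0.41) and Si6-C9 at 2.17 Å (bond order 0.41). There the two forming and breaking bonds have come 50% of their way on the mean; in its class, 152 steps computed alike, the median is 51% and eight of ten lie between 49% and 54%: this step lies at the lower edge of that span. Cut in two at their median reaction energy, +1.4 kcal/mol, these steps part so: the half with the lower reaction energies has its saddle points at a median of 50%, the other half at 52%: in this class the bonds have come less far at the saddle points of the steps with the lower reaction energies; this step is of the half with the lower reaction energies. Its class beside two others computed alike, in the order of their median reaction energies; each gives that median and the median of how far the bonds have come at the saddle points: a 1,3-dipolar cycloaddition of a nitrile imine to an alkyne, 149 steps: -107.9 kcal/mol, 15%; a 1,3-dipolar cycloaddition of an azimine to an alkene, 45 steps: -26.9 kcal/mol, 39%; this step's class, 152 steps: +1.4 kcal/mol, 51%.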